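In the dipole `c1ccc([N+:2](=[CH2:3])[O-:5])cc1`, N2 carries a phenyl group and sits between the methylene carbon C3 and the oxygen O5, which bears the negative formal charge. The alkene partner `O=[N+]([O-])[CH:8]=[CH2:7]` has a nitro group on C8 and a bare methylene end at C7; its counterpart `O=C[CH:8]=[CH2:7]` has a formyl group on C8 and is otherwise identical. The reaction as drawn for the nitro member is `c1ccc([N+:2](=[CH2:3])[O-:5])cc1.O=[N+]([O-])[CH:8]=[CH2:7]>>O=[N+]([O-])[C@@H:8]1[CH2:3][N:2](c2ccccc2)[O:5][CH2:7]1`. Two bonds form, C3-C8 and O5-C7, and a five-membered ring closes through C3, N2, O5, C7 and C8. The formyl member gives the same ring, `O=C[C@H:8]1[CH2:7][O:5][N:2](c2ccccc2)[CH2:3]1`. The one change therefore stands directly on C8, an atom that gains a bond, and C7 lies next to it.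

From the structures alone, one would expect both groups to pull the alkene's empty orbital down and to draw charge from the dipole toward C8. The forecaster reasoned that a nitro group would withdraw electrons more strongly than a formyl group, through the sigma framework and by conjugation. It expected the nitro group to stabilize negative charge building on the adjacent carbon more effectively. The forecaster thought that the alkene bearing it would have the lower-lying empty orbital and a more polarized double bond. The forecaster expected the nitro member to have the lower barrier, and it reasoned that the margin would be clear but not dramatic since both alkenes should already be activated.

The level is ωB97M-V/def2-TZVP//B3LYP-D3(BJ)/def2-SVP in the gas phase, the energies are given in electronic energy and a barrier is counted from the separated molecules, unless something else is named. The blind forecast that the nitro member would have the lower barrier holds: the barrier in electronic energy above the separated molecules at ωB97M-V/def2-TZVP//B3LYP-D3(BJ)/def2-SVP in the gas phase for the nitro member, 2.9 kcal/mol, is lower than that for the formyl member, 5.4 kcal/mol. On the size of the gap, the blind forecast of 3.0 kcal/mol for the gap by which the nitro member would lie below the other, both barriers taken in electronic energy above the separated molecules at ωB97M-V/def2-TZVP//B3LYP-D3(BJ)/def2-SVP in the gas phase, came out 0.5 kcal/mol too large, which counts as a hit. From one member to the other, the barrier in electronic energy above the separated molecules at ωB97M-V/def2-TZVP//B3LYP-D3(BJ)/def2-SVP in the gas phase of the nitro member lies 2.5 kcal/mol below that of the formyl member.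

Each member's transition state has its reacting atoms in a ring of five atoms and is exo; in the formyl member it is also s-trans. The bonds to ask about are C3-C8, on the carbon that carries the changed group, and then O5-C7. As the measure of their progress, bond orders are Wiberg bond orders in the IAO basis, at B3LYP-D3(BJ)/def2-SVP. The transition state is early in both members. The two members are about the same in the mean share of their change in bond order that the two forming bonds have made, the share of its change in bond order that C3-C8 has made, the share of its change in bond order that O5-C7 has made and the synchronicity, all at the transition state.

The step ends in the five-membered ring: the reaction energy in electronic energy between the separate, relaxed molecules of the two sides at ωB97M-V/def2-TZVP//B3LYP-D3(BJ)/def2-SVP in the gas phase for the nitro member, -39.4 kcal/mol, is lower than that for the formyl member, -35.9 kcal/mol. Last comes the level of the geometries themselves: the barrier in electronic energy above the separated molecules at B3LYP-D3(BJ)/def2-SVP in the gas phase for the nitro member, -2.5 kcal/mol, is lower than that for the formyl member, 0.5 kcal/mol.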